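`C/[N:8]=[CH:3]/[CH:4]=[CH:1]\[O:6][C:9](=O)C1OCCO1`

N8-C9 is the bond to form and O6-C9 the bond to break in the reaction as drawn, `C/[N:8]=[CH:3]/[CH:4]=[CH:1]\[O:6][C:9](=O)C1OCCO1>>C[N:8](/[CH:3]=[CH:4]\[CH:1]=[O:6])[C:9](=O)C1OCCO1`. The step drawn here, read from left to right, is a 1,5-shift of an acyl group from oxygen to nitrogen. The reactant, `C/[N:8]=[CH:3]/[CH:4]=[CH:1]\[O:6][C:9](=O)C1OCCO1`, is an open chain with a methyl group on the imine nitrogen N8. N8 is doubly bonded to C3, C3 is singly bonded to C4, C4 is doubly bonded to C1, and C1 carries O6, the ester oxygen bonded to the acyl carbon C9. C3, C4 and C1 each bear one hydrogen. C9 carries a carbonyl oxygen and a ring carbon. The ring is five-membered and holds two oxygen atoms and two methylene carbons. The ring carbon bonded to C9 stands between the two ring oxygens and bears one hydrogen. The product, `C[N:8](/[CH:3]=[CH:4]\[CH:1]=[O:6])[C:9](=O)C1OCCO1`, is an amide and an aldehyde in one chain: N8 has three carbon partners, namely the methyl carbon, C3 and C9, and O6 is the carbonyl oxygen on C1. N8-C9 is the new bond, and O6-C9 is gone. Along the chain, N8-C3 drops to a single bond, C3-C4 rises to a double bond, C4-C1 drops to a single bond, and C1-O6 rises to a double bond. A reaction energy is the difference between the reactant and the product, each at its lowest located minimum; one set of geometries, optimised at B3LYP-D3(BJ)/def2-SVP, serves both levels; electronic energies in the gas phase are used throughout. The reaction energy of this step is -8.6 kcal/mol at B3LYP-D3(BJ)/def2-SVP, -8.3 kcal/mol at B3LYP-D3(BJ)/def2-TZVP: a shift of +0.3 kcal/mol. In this class, with 156 steps counted, the shift has a median of +1.5 kcal/mol, eight of ten from +0.6 kcal/mol to +2.4 kcal/mol; among those counted, this step lies under that span. For a further step of this class, its reaction energy at B3LYP-D3(BJ)/def2-SVP plus 1.5 kcal/mol stands for the one at B3LYP-D3(BJ)/def2-TZVP; 0.9 kcal/mol is the margin (how far that span reaches from its median); that margin is on the change of level alone. Applied to this step, the rule turns -8.6 kcal/mol into -7.1 kcal/mol (plus 1.5 kcal/mol); the value computed at B3LYP-D3(BJ)/def2-TZVP is -8.3 kcal/mol; the two values lie 1.2 kcal/mol apart, outside the margin.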